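Notes to self on the proton shift in `COC/[C:7](C)=[N:2]\[OH:4]`. Reading the drawn structure: C7 is doubly bonded to N2, and it carries a methyl group on one side and a methylene on the other, which leads on to a methoxy group. N2 bears O4, and O4 bears H4. In the product `COC[C+:7](C)[NH:2][O-:4]` the same hydrogen sits on N2, O4 is drawn with a negative formal charge and C7 with a positive one. With labels the whole step is `COC/[C:7](C)=[N:2]\[OH:4]>>COC[C+:7](C)[NH:2][O-:4]`.

What has to happen, then: O4-H4 breaks and N2-H4 forms. O4 and N2 are direct neighbours, so H4 moves from one atom to the atom next to it. C7-N2 drops to a single bond as drawn. The methyl group and the methoxymethyl arm are bystanders in the drawing; no bond inside them changes.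

The saddle point and the minima on both sides of it were optimised once only, and the other levels are single points on those structures. Convention for everything below: the level is B3LYP-D3(BJ)/def2-SVP in the gas phase and the energies are given in electronic energy, unless something else is named; a barrier is counted from the minimum at the reactant end of the path.

Questions for these notes. How high is the barrier for this shift? And how does that number differ when the energy is taken at one of the other two levels?

Shifts go ahead of the absolute values. Leaving the dispersion term out of the level's name gives this: set against B3LYP-D3(BJ)/def2-SVP, B3LYP/def2-SVP//B3LYP-D3(BJ)/def2-SVP moves the barrier, counted from the minimum at the reactant end of the path, by 0.0 kcal/mol, which counts as about the same, both in electronic energy in the gas phase. Next comes the level with another functional and another basis set, where, set against B3LYP-D3(BJ)/def2-SVP, ωB97M-V/def2-TZVP//B3LYP-D3(BJ)/def2-SVP raises the barrier, counted from the minimum at the reactant end of the path, by 2.2 kcal/mol, both in electronic energy in the gas phase.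

Now the barriers themselves, in the same order of levels. For the hop of H4 from O4 to N2, the barrier in electronic energy above the minimum at the reactant end of the path in the gas phase, always with the saddle point and the minima on both sides as optimised at B3LYP-D3(BJ)/def2-SVP, comes to 53.8 kcal/mol at B3LYP-D3(BJ)/def2-SVP, 53.7 kcal/mol at B3LYP/def2-SVP and 55.9 kcal/mol at ωB97M-V/def2-TZVP.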